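`N#CC[N:3]=[N+:9]=[N-:1].N#C[C:8](C#N)=[CH2:2]>>N#CC[N:3]1[N:9]=[N:1][CH2:2][C:8]1(C#N)C#N`

`C[Si](C)(C)[N:3]=[N+:9]=[N-:1].N#C[C:8](C#N)=[CH2:2]>>C[Si](C)(C)[N:3]1[N:9]=[N:1][CH2:2][C:8]1(C#N)C#N`

As drawn, from left to right, either reaction is a 1,3-dipolar cycloaddition of an azide to an alkene.

Single change between the two: the group on N3. The cyanomethyl member has a cyanomethyl group there, a methylene carbon carrying a cyano group, and the trimethylsilyl member has a silicon atom carrying three methyl groups. Everything else in the drawings is identical. Each group sits directly on N3, an atom that gains a bond, so the change lies on a reacting atom itself.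

Now the molecules, for both members at once. The azide is a chain of three nitrogens: N3 carries the group, N9 stands in the middle with the formal plus charge, and N1 stands at the end with the formal minus charge. The partner is the same alkene in both, with two cyano groups on C8 and a bare methylene end at C2. Two bonds form: N3-C8 and N1-C2. No bond breaks outright. N3-N9 drops to a single bond, and C8-C2 drops to a single bond.

Each product is a neutral five-membered ring of N3, N9, N1, C2 and C8, with a double bond between N9 and N1. The varied group stays on ring atom N3, the two cyano groups stay on C8, right next to it, and C2 is the ring's methylene.

The two barriers have one kind of zero: the separated molecules; gaps of 1.0 kcal/mol or less are left uncalled; the numbers compared are electronic energies in the gas phase; one set of geometries, from B3LYP-D3(BJ)/def2-SVP, serves both levels.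

At M06-2X/def2-TZVP the barrier is 21.2 kcal/mol for the cyanomethyl member and 19.3 kcal/mol for the trimethylsilyl member; the trimethylsilyl member's is the lower by 1.9 kcal/mol.

At ωB97M-V/def2-TZVP one finds a barrier of 19.4 kcal/mol for the cyanomethyl member and of 17.3 kcal/mol for the trimethylsilyl member; the gap is 2.1 kcal/mol, and the lower barrier is the trimethylsilyl member's.

Between M06-2X/def2-TZVP and ωB97M-V/def2-TZVP the two barriers move by -1.8 kcal/mol (the cyanomethyl member) and -2.0 kcal/mol (the trimethylsilyl member): the gap (the trimethylsilyl member's barrier less the cyanomethyl member's) goes from -1.9 kcal/mol to -2.1 kcal/mol and so moves by 0.2 kcal/mol.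

With 490 pairs of 505 reactions of this class counted, by size, the median move is 2.3 kcal/mol for a barrier and 0.2 kcal/mol for a gap, and eight gaps of ten move by 0.4 kcal/mol or less; among the 271 pairs with a called gap at M06-2X/def2-TZVP the order is the same at ωB97M-V/def2-TZVP for 256, the other way round for none and too close to call for 15; the count holds this pair too.

Turning to a further pair of the class, the estimate of the gap at ωB97M-V/def2-TZVP is the gap at M06-2X/def2-TZVP, to within 0.4 kcal/mol in eight cases of ten; the barriers themselves move at least twice as far: 2.3 kcal/mol in the median against 0.2 kcal/mol; what is counted is how the change of level carries through a pair, not the error of either level.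

With 0.2 kcal/mol, the move of this pair's gap lies within the 0.4 kcal/mol that eight of ten keep; and the order stands: the lower barrier is the trimethylsilyl member's at M06-2X/def2-TZVP and at ωB97M-V/def2-TZVP.

How often such an estimate holds was counted on some computed cases of the class; for further cases it may hold less often.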